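Notes to self, structures first. In `C/[N:3]=[C:7](\C(F)(F)F)[O:4][c:9]1cccc(C(=O)C(F)(F)F)c1>>C[N:3]([C:7](C(F)(F)F)=[O:4])[c:9]1cccc(C(=O)C(F)(F)F)c1`, N3 carries a methyl group and is double-bonded to C7, C7 carries a trifluoromethyl group, and O4 links C7 to the ring carbon C9. The ring has a trifluoroacetyl group meta to C9. On the right side the methyl group is still on N3, the trifluoromethyl group is still on C7, and the ring hangs on N3. So C9-N3 forms and C9-O4 breaks, while O4-C7 rises to a double bond and C7-N3 drops to a single bond. Both O4 and N3 are attached to C7, so the ring has to travel between two neighbours of the same carbon.

The step drawn here, read from left to right, is a Chapman rearrangement.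

What would this cost, judging from the drawing alone? The forecaster pictured C7, N3, C9 and O4 all close together, with C9 bearing both nitrogen and oxygen for a moment. It reasoned that such a geometry would give poor overlap between the nitrogen lone pair and the ring. The forecaster expected the trifluoromethyl group on C7 to make N3 a weaker nucleophile. The trifluoroacetyl group should help the ring take up negative charge, but it would do so only inductively from its meta position. The forecaster concluded with a single figure for the barrier. The forecaster expected the product to lie below the reactant because a carbon-oxygen double bond and conjugation of the amide nitrogen would replace a carbon-nitrogen double bond and a weaker aryl-oxygen single bond. It thought the trifluoromethyl group on the carbonyl would reduce the amide stabilization slightly.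

How high is the saddle point, then? For the energies below, what follows is electronic energy at ωB97M-V/def2-TZVP on geometries from B3LYP-D3(BJ)/def2-SVP in the gas phase, with each barrier counted from the reactant at its lowest located minimum, wherever nothing else is named. The calculation arrives at a barrier that comes to 42.8 kcal/mol in electronic energy above the reactant at its lowest located minimum at ωB97M-V/def2-TZVP//B3LYP-D3(BJ)/def2-SVP in the gas phase. The blind forecast of 39.0 kcal/mol for the barrier in electronic energy above the reactant at its lowest located minimum at ωB97M-V/def2-TZVP//B3LYP-D3(BJ)/def2-SVP in the gas phase came out 3.8 kcal/mol too low.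

From where else can the climb be counted? The path has a starting point of its own, and with it the step shows a barrier that comes to 43.8 kcal/mol in electronic energy above the minimum at the reactant end of the path at ωB97M-V/def2-TZVP//B3LYP-D3(BJ)/def2-SVP in the gas phase.

Next, the level of theory on fixed structures. Level after level on the same structures (the saddle point and the minima on both sides, from B3LYP-D3(BJ)/def2-SVP), the barrier in electronic energy above the reactant at its lowest located minimum in the gas phase reads 43.1 kcal/mol at B3LYP-D3(BJ)/def2-SVP, 42.5 kcal/mol at B3LYP-D3(BJ)/6-31G(d), 42.6 kcal/mol at PBE0-D3(BJ)/def2-SVP, 44.7 kcal/mol at ωB97X-D/def2-SVP and 42.8 kcal/mol at ωB97M-V/def2-TZVP. Now the shifts against the geometry's own level, one at a time. Going from B3LYP-D3(BJ)/def2-SVP to B3LYP-D3(BJ)/6-31G(d)//B3LYP-D3(BJ)/def2-SVP, in electronic energy in the gas phase, moves the barrier, counted from the reactant at its lowest located minimum, by 0.6 kcal/mol: the two values count as about the same. Likewise, going from B3LYP-D3(BJ)/def2-SVP to PBE0-D3(BJ)/def2-SVP//B3LYP-D3(BJ)/def2-SVP, in electronic energy in the gas phase, moves the barrier, counted from the reactant at its lowest located minimum, by 0.5 kcal/mol: the two values count as about the same. And going from B3LYP-D3(BJ)/def2-SVP to ωB97X-D/def2-SVP//B3LYP-D3(BJ)/def2-SVP, in electronic energy in the gas phase, raises the barrier, counted from the reactant at its lowest located minimum, by 1.6 kcal/mol.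

Solvent comes last. At B3LYP-D3(BJ)/def2-SVP, in electronic energy, a conductor-like polarizable continuum model of toluene in place of the gas phase lowers the barrier, counted from the reactant at its lowest located minimum, by 1.1 kcal/mol. At B3LYP-D3(BJ)/def2-SVP, in electronic energy, the SMD (solvation model based on density) continuum model of toluene in place of the gas phase lowers the barrier, counted from the reactant at its lowest located minimum, by 1.4 kcal/mol. At B3LYP-D3(BJ)/def2-SVP, in electronic energy, a conductor-like polarizable continuum model of acetonitrile in place of the gas phase lowers the barrier, counted from the reactant at its lowest located minimum, by 2.0 kcal/mol. At B3LYP-D3(BJ)/def2-SVP, in electronic energy, the SMD (solvation model based on density) continuum model of acetonitrile in place of the gas phase lowers the barrier, counted from the reactant at its lowest located minimum, by 2.5 kcal/mol.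

Where does the step lead? The path ends with a -19.0 kcal/mol reaction energy in electronic energy between the minima at the two ends of the path at B3LYP-D3(BJ)/def2-SVP in the gas phase. Its two ends also give a -18.0 kcal/mol reaction energy in electronic energy between the minima at the two ends of the path at ωB97M-V/def2-TZVP//B3LYP-D3(BJ)/def2-SVP in the gas phase. The step carries a -20.6 kcal/mol reaction energy in electronic energy between the reactant and the product, each at its lowest located minimum at ωB97M-V/def2-TZVP//B3LYP-D3(BJ)/def2-SVP in the gas phase. The blind forecast of -17.0 kcal/mol for the reaction energy in electronic energy between the reactant and the product, each at its lowest located minimum at ωB97M-V/def2-TZVP//B3LYP-D3(BJ)/def2-SVP in the gas phase came out 3.6 kcal/mol too high.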